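Question: for the shift of a tert-butyl group from nitrogen to oxygen in `CC(C)(C)[N@@H+]([O-])CN`, what do the structures alone suggest about the saddle point and the barrier, and what does the calculation give?

The forecaster could see the two drawn structures, the list of bonds that change, and the level and medium that were asked for; it saw no geometry, no bond order and no energy. The labelled reaction is `C[C:4](C)(C)[N@H+:7](CN)[O-:5]>>C[C:4](C)(C)[O:5][NH:7]CN`. In the reactant the quaternary carbon C4 is bonded to N7, which carries a formal positive charge, one hydrogen, an aminomethyl group and the formally negative O5. In the product `C[C:4](C)(C)[O:5][NH:7]CN` the carbon C4 is bonded to O5, both formal charges are gone, and N7 and O5 remain bonded to each other. Between the two pictures C4-O5 forms and C4-N7 breaks, so the reacting atoms make a ring of three.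

The forecaster reasoned that the bond from the tertiary carbon to nitrogen should be weak in the reactant. It thought that a tertiary carbon could stabilise positive or radical character at the transition state. The forecaster pictured the anionic oxygen as a strong internal nucleophile placed next to the migrating carbon. The forecaster concluded that the barrier should be moderate for a rearrangement of this class. On geometry, the forecaster pictured the carbon bridging nitrogen and oxygen in a tight three-membered arrangement. It reasoned that a tertiary carbon could not come close on two sides at once, so both partial bonds were expected to be long. The forecaster judged that breaking and making would be comparably advanced, and it thought that the energy released would pull the structure only modestly toward the reactant side. The forecaster concluded that the transition state should be central.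

Now the calculation, geometry before energy. The saddle point shows lengths of 2.09 Å for C4-O5 and 2.06 Å for C4-N7 at the transition state. For what lies behind these distances a convention is needed: the bond orders are of Wiberg's kind, in the IAO basis and the charges are IAO charges, at B3LYP-D3(BJ)/def2-SVP on the data set's geometries. The calculation gives a bond order of 0.30 for C4-O5 at the transition state and a bond order of 0.32 for C4-N7. On how far each has come: C4-O5 has made 27% of its change in bond order, and C4-N7 has made 64% of its change in bond order. By this measure breaking is ahead of making, whereas the forecaster had expected the two to be comparably advanced. On the two as a pair: the two forming and breaking bonds have made 46% of their change in bond order on average. The charges on the three ring atoms come out as 0.31 e on C4, -0.18 e on N7 and -0.64 e on O5.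

The remaining question is how high the saddle point stands. For the energies, the level is B3LYP-D3/TZVP in the gas phase and the energies are given in electronic energy, unless something else is named; a barrier is counted from the reactant as the data set optimised it on its own. Bond orders and charges are ours, at B3LYP-D3(BJ)/def2-SVP on the geometries of the RGD1 data set; the energies are that set's own, at B3LYP-D3/TZVP; the set assigned the saddle point to this reaction with a trained classifier, and it reports no path followed from it at a DFT level. The calculation gives a barrier in electronic energy at B3LYP-D3/TZVP in the gas phase (above the reactant as the data set optimised it on its own) that comes to 58.8 kcal/mol. Between the two sides it gives a reaction energy of -13.2 kcal/mol in electronic energy at B3LYP-D3/TZVP in the gas phase (between the molecules of the two sides, each as the data set optimised it on its own). For the way back it gives a reverse barrier of 72.0 kcal/mol in electronic energy at B3LYP-D3/TZVP in the gas phase (above the product as the data set optimised it on its own).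

The verdicts, item by item. On the forming bond: the blind forecast of 2.10 Å for C4-O5 at the transition state was 0.01 Å too long, which counts as a hit. On the breaking bond: the forecast of 2.05 Å for C4-N7 was 0.01 Å too short, which counts as a hit. On the position of the saddle point: the blind forecast that the transition state would be central holds: this is a central transition state. On the barrier: the blind forecast of 32.0 kcal/mol for the barrier in electronic energy at B3LYP-D3/TZVP in the gas phase (above the reactant as the data set optimised it on its own) was 26.8 kcal/mol too low.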